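What path does the step `C[N:5]1[C:6](=[O:7])[C:8](=O)[C:3](Cl)=[C:4]1c1cccc(C(F)(F)F)c1>>C/[N:5]=[C:4](\c1cccc(C(F)(F)F)c1)[C:3](Cl)=[C:8]=O.[C-:6]#[O+:7]` take, and how high is its barrier?

The reactant is a five-membered ring. N5 carries a methyl group and is bonded to C6 and C4. C6 is a carbonyl carbon with O7 on it, and its neighbour C8 is a second carbonyl carbon. C3 carries the chlorine, C4 carries the aryl ring with its trifluoromethyl group, and C3 and C4 are joined by a double bond as drawn. On the right of the arrow N5-C6 and C6-C8 are gone, so C6 and O7 leave as carbon monoxide. Two bonds break. In the open chain N5-C4 rises to a double bond, C8-C3 rises to a double bond, and C3-C4 drops to a single bond; in the carbon monoxide C6-O7 rises to a triple bond. The step drawn here, read from left to right, is a loss of carbon monoxide from a pyrrole-2,3-dione to an imidoylketene.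

The forecaster reasoned that a bond between two carbonyl carbons such as C6-C8 should be weak. It argued that N5-C6 would be reinforced as an amide bond. It also thought that the nitrogen lone pair would be needed for the new double bond to C4. The forecaster concluded that N5-C6 could not release until C6-C8 had largely gone. One would therefore expect C6-C8 to stretch first and N5-C6 to follow, in two consecutive stages. The transition state should sit midway. The forecaster judged that the chlorine and the aryl group would delocalise the developing charge and keep the cost down.

Barriers are counted from the minimum at the reactant end of the path; unless something else is named they are given in electronic energy, in the gas phase, at B3LYP-D3(BJ)/def2-SVP. By bond order is meant the Wiberg bond order in the IAO basis.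

Look at N5-C6 and C6-C8: 25% into the stretch of the path in which the bonds change, the electronic energy at B3LYP-D3(BJ)/def2-SVP in the gas phase stands at 32.9 kcal/mol above the minimum at the reactant end of the path; N5-C6 is 1.68 Å long (bond order 0.77), C6-C8 is 1.89 Å long (0.64).

Do N5-C6 and C6-C8 change one after the other? N5-C6 is half changed at 36% of the stretch of the path in which the bonds change, and C6-C8 is half changed at 43% of that stretch. The blind forecast that C6-C8 would change before N5-C6 along the path is one that these numbers lean against: they put N5-C6 ahead, though not by enough on every measure for a firm call.

How many stages does the path have? The forecast that the path would run in two stages does not hold: along the path the bonds change in one stage.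

Where does the transition state lie? The transition state lies at 61% of the stretch of the path in which the bonds change. Turn again to N5-C6 and C6-C8: 61% into the stretch of the path in which the bonds change, the electronic energy at B3LYP-D3(BJ)/def2-SVP in the gas phase stands at 50.2 kcal/mol above the minimum at the reactant end of the path; N5-C6 is 2.16 Å long (bond order 0.26), C6-C8 is 2.30 Å long (0.22). The blind forecast that the transition state would be central does not hold: the two breaking bonds have made 77% of their change in bond order at the transition state, on average: by that measure (under 40% early, over 60% late) it is late; where it lies on the way, in per cent of the stretch, is another measure.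

How high is the saddle point? The calculation gives a barrier of 47.1 kcal/mol in electronic energy above the minimum at the reactant end of the path at ωB97M-V/def2-TZVP//B3LYP-D3(BJ)/def2-SVP in the gas phase. The path itself has a barrier of 50.2 kcal/mol in electronic energy above the minimum at the reactant end of the path at B3LYP-D3(BJ)/def2-SVP in the gas phase. The blind forecast of 32.0 kcal/mol for the barrier in electronic energy above the minimum at the reactant end of the path at B3LYP-D3(BJ)/def2-SVP in the gas phase came out 18.2 kcal/mol too low.

At 61% of the stretch of the path in which the bonds change the path is not yet at its end: the energy there lies 7.8 kcal/mol above the minimum at the product end of the path. The calculation finds a reaction energy in electronic energy between the minima at the two ends of the path at B3LYP-D3(BJ)/def2-SVP in the gas phase that comes to 42.4 kcal/mol. B3LYP-D3(BJ)/def2-SVP puts this step's reaction energy too high: on the same geometries ωB97M-V/def2-TZVP gives +33.5 kcal/mol.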